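In `CC(=O)[N-:2]/[N+:5](C)=[N:4]/C.COC[CH:8]=[CH2:1]>>COC[C@H:8]1[N:4](C)[N:5](C)[N:2](C(C)=O)[CH2:1]1`, an acetyl group sits on N2, a methyl group on each of N5 and N4, and a methoxymethyl group on C8. As drawn, from left to right, this step is a 1,3-dipolar cycloaddition of an azimine to an alkene. The azimine `C/[N:4]=[N+:5](\C)[N-:2]C(C)=O` is a chain of three nitrogen atoms, with the formal negative charge on the terminal atom N2, the formal positive charge on the middle atom N5, and a double bond between N5 and N4. The alkene `[CH2:1]=[CH:8]COC` is allyl methyl ether: C8 is its substituted alkene carbon, bonded to one hydrogen, and C1 is its methylene end. Two bonds form: N4-C8 joins one end of the nitrogen chain to the substituted alkene carbon, and N2-C1 joins the end bearing the acetyl group to the methylene end. N4-N5 drops to a single bond, and C8-C1 drops to a single bond. The product `COC[C@@H:8]1[CH2:1][N:2](C(C)=O)[N:5](C)[N:4]1C` is a saturated five-membered ring of C8, N4, N5, N2 and C1, with three adjacent nitrogen atoms and no formal charge, and C8 is its one stereocentre. As its zero a barrier has the separated molecules; every structure stays as optimised in the gas phase; a solvent model changes the energy alone; the barriers told here are electronic energies, all at B3LYP-D3(BJ)/def2-SVP. From the gas phase to a conductor-like polarizable continuum model of acetonitrile this step's barrier goes from 3.4 kcal/mol to 8.1 kcal/mol: a change of +4.7 kcal/mol. Across the 203 steps counted in this class, the median of the shifts is +4.1 kcal/mol, and +1.7 kcal/mol to +6.3 kcal/mol is the span of eight in ten; this step, itself counted, lies within that span. Turning to a further step of this class, the barrier in the conductor-like model of acetonitrile is estimated as the one in the gas phase plus 4.1 kcal/mol; that estimate has a margin of 2.4 kcal/mol, the farthest that the span runs from its median; the margin takes up the spread of the shift: how near a continuum model comes to a real solvent is another matter; at 2.4 kcal/mol the margin is over half of the median's 4.1 kcal/mol: the rule says which way the barrier shifts rather than how far. Taking this step as the case, 3.4 kcal/mol plus 4.1 kcal/mol is 7.5 kcal/mol, while the conductor-like model of acetonitrile gives 8.1 kcal/mol; the two lie 0.6 kcal/mol apart, inside the margin; without the 4.1 kcal/mol of the rule the gap is 4.7 kcal/mol. B3LYP-D3(BJ)/def2-SVP puts this step's gas-phase barrier too low: on the same geometries ωB97M-V/def2-TZVP gives 12.1 kcal/mol.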